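Let us begin with what we can read off the board. Here is the acetamido member as drawn: `CC(=O)N[CH2:3][CH2:4][Se@@:1](C)=[O:6]>>CC(=O)N[CH:3]=[CH2:4].C[Se:1][OH:6]`. C3 carries the acetamido nitrogen and the hydrogen H3, C4 is the methylene end bonded to Se1, and Se1 carries a methyl group and the oxygen O6. Here is the other member: `C[Se@@:1](=[O:6])[CH2:4][CH2:3]c1ncco1>>C[Se:1][OH:6].c1coc([CH:3]=[CH2:4])n1`. The skeleton repeats, and C3 carries an oxazol-2-yl ring, joined through the ring carbon that stands between the ring nitrogen and the ring oxygen. The one change sits directly on an atom that loses a bond. In both members H3-C3 breaks, H3-O6 forms, C4-Se1 breaks, Se1-O6 drops to a single bond, and C3-C4 rises to a double bond.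

What should a change on C3 do? The forecaster reasoned that C3 would take on anion-like character at the transition state. It thought a group should lower the barrier if it made H3 more acidic and conjugated with the forming alkene. The forecaster argued that the oxazol-2-yl ring would do both. It expected the acetamido nitrogen to donate toward C3 and to make H3 less acidic. It expected the oxazol-2-yl member to have the lower barrier, and it guessed a size for the gap.

What follows is electronic energy at ωB97M-V/def2-TZVP on geometries from B3LYP-D3(BJ)/def2-SVP in the gas phase wherever nothing else is named, with each barrier counted from the reactant at its lowest located minimum. The blind forecast that the oxazol-2-yl member would have the lower barrier holds: the barrier in electronic energy above the reactant at its lowest located minimum at ωB97M-V/def2-TZVP//B3LYP-D3(BJ)/def2-SVP in the gas phase for the oxazol-2-yl member, 21.7 kcal/mol, is lower than that for the acetamido member, 30.0 kcal/mol. On the size of the gap, the blind forecast of 3.0 kcal/mol for the gap by which the oxazol-2-yl member would lie below the other, both barriers taken in electronic energy above the reactant at its lowest located minimum at ωB97M-V/def2-TZVP//B3LYP-D3(BJ)/def2-SVP in the gas phase, came out 5.3 kcal/mol too small. With the group on C3 exchanged, the barrier in electronic energy above the reactant at its lowest located minimum at ωB97M-V/def2-TZVP//B3LYP-D3(BJ)/def2-SVP in the gas phase of the oxazol-2-yl member lies 8.3 kcal/mol below that of the acetamido member.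

Now we look at each transition state. The bond orders are of Wiberg's kind, in the IAO basis, at B3LYP-D3(BJ)/def2-SVP. The transition state is central in both members. We start at C3 and its hydrogen, with three distances from the calculation. The acetamido member has H3-O6 at 1.28 Å and H3-C3 at 1.34 Å and C4-Se1 at 2.46 Å at the transition state of the acetamido member. Beside it, the oxazol-2-yl member has H3-O6 at 1.26 Å and H3-C3 at 1.37 Å and C4-Se1 at 2.31 Å at the transition state of the oxazol-2-yl member. The two members are about the same in the H3-O6 distance, the share of its change in bond order that H3-O6 has made and the share of its change in bond order that H3-C3 has made, all at the transition state. Within each member we can ask how H3-C3 stands to H3-O6: at the transition state of the acetamido member, H3-C3 and H3-O6 are about equally far along, and at the transition state of the oxazol-2-yl member, H3-C3 and H3-O6 are about equally far along.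

Where does each step end? In the calculation, the reaction energy in electronic energy between the separate, relaxed molecules of the two sides at ωB97M-V/def2-TZVP//B3LYP-D3(BJ)/def2-SVP in the gas phase for the oxazol-2-yl member, 1.9 kcal/mol, is higher than that for the acetamido member, 0.6 kcal/mol.

That leaves the bond to selenium, C4-Se1. Within the oxazol-2-yl member, at the transition state of the oxazol-2-yl member, C4-Se1 is less advanced than H3-O6, and at the transition state of the oxazol-2-yl member, H3-C3 is further along than C4-Se1. Across the two members, the share of its change in bond order that C4-Se1 has made at the transition state of the acetamido member, 44%, is larger than that at the transition state of the oxazol-2-yl member, 30%. In the optimised structures, C4-Se1 at the transition state of the oxazol-2-yl member, 2.31 Å, is shorter than that bond at the transition state of the acetamido member, 2.46 Å.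

Does the C4-Se1 distance at the transition state go along with the barrier here?

In this pair the lower barrier in electronic energy above the reactant at its lowest located minimum at ωB97M-V/def2-TZVP//B3LYP-D3(BJ)/def2-SVP in the gas phase goes with the shorter C4-Se1 distance at the transition state.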